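A: Begin with what the forecaster could see. It had the two drawn structures, the list of bonds that change, the level and the medium. It had no number from the calculation, neither an energy nor a distance.

B: Then read me the structures.

A: The reactant is `[H]/N=[C:4](/[C:7]#[N:6])[O:3][CH:5]=[O:2]`. C4 carries an imine nitrogen, the cyano group made of C7 and N6, and the ester oxygen O3. O3 is joined to the formyl carbon C5, whose carbonyl oxygen is O2. The product is `N=[c:4]1[n:6][c:7]1[O:2][CH:5]=[O:3]`.

B: What must happen to the bonds?

A: C4-N6 forms, and that closes a ring of three atoms, C4, N6 and C7. C4-O3 breaks. O2-C7 forms. The formate group therefore moves from C4 to C7 and changes the oxygen through which it is attached. The reacting atoms make a ring of six at the transition state.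

B: How did the forecaster get from there to a barrier?

A: The forecaster reasoned that none of the groups would help. It thought the cyano nitrogen would be a poor nucleophile and that bending a linear cyano group should be costly. It reasoned that the carbonyl oxygen would attack the cyano carbon only weakly. It expected the departure of O3 to get no push beyond the incoming nitrogen. Three bonds reorganising with nothing to spread the developing charge should, the forecaster argued, cost more than an ordinary sigmatropic shift, but its premise about the charge was mistaken, since a departing formate can spread negative charge over both its oxygens.

B: And the geometry?

A: The forecaster expected a small, unfavourable product ring and hence an uphill reaction. The forecaster inferred that the transition state should then look like the product. It expected the ring bond to stand close to its final length, and it expected the old carbon-oxygen bond to be stretched.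

B: Now the calculation. Geometry before energy.

A: The saddle point has a single imaginary frequency of 300i cm-1, and the distances come out as 1.57 Å for O2-C7 and 2.32 Å for C4-N6 and 2.16 Å for C4-O3 at the transition state. For reference, the calculation gives a C4-N6 distance of 1.44 Å at the product end of the path, and a C4-O3 distance of 1.39 Å at the reactant end of the path.

B: How far has each bond gone?

A: A word on the measure: the bond orders are of Wiberg's kind, in the IAO basis and the charges are IAO charges, at B3LYP-D3(BJ)/def2-SVP. By that measure C4-O3 has made 80% of its change in bond order at the transition state, while C4-N6 has made 20% of its change in bond order. For the third bond, O2-C7 has made 61% of its change in bond order.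

B: And the mean?

A: The calculation says that on average the three forming and breaking bonds stand at 54% of their change in bond order. As for the sequence, along the path C4-O3 changes before C4-N6, and along the path O2-C7 changes before C4-N6. Also, the path has a single stage.

B: Which stretch carries the imaginary mode?

A: Of the stretching of the three forming and breaking bonds in the imaginary mode, C4-O3 makes up 58%.

B: Then the energies.

A: The convention comes once: barriers are counted from the minimum at the reactant end of the path; unless something else is named they are given in electronic energy, in the gas phase, at ωB97M-V/def2-TZVP//B3LYP-D3(BJ)/def2-SVP. The calculation gives a barrier of 57.8 kcal/mol in electronic energy above the minimum at the reactant end of the path at ωB97M-V/def2-TZVP//B3LYP-D3(BJ)/def2-SVP in the gas phase. Across the path it gives a reaction energy of 35.7 kcal/mol in electronic energy between the minima at the two ends of the path at ωB97M-V/def2-TZVP//B3LYP-D3(BJ)/def2-SVP in the gas phase.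

B: Does the number depend on the functional?

A: The same saddle point gives a barrier in electronic energy above the minimum at the reactant end of the path in the gas phase of 53.2 kcal/mol at B3LYP-D3(BJ)/def2-SVP, 59.8 kcal/mol at M06-2X/def2-TZVP and 57.8 kcal/mol at ωB97M-V/def2-TZVP.

B: Take the guesses one at a time. The barrier?

A: On the height, the blind forecast of 58.0 kcal/mol for the barrier in electronic energy above the minimum at the reactant end of the path at ωB97M-V/def2-TZVP//B3LYP-D3(BJ)/def2-SVP in the gas phase came out 0.2 kcal/mol too high, which counts as a hit.

B: The place of the saddle point?

A: The blind forecast that the transition state would be late does not hold: the saddle point is central.

B: The ring bond?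

A: The blind forecast of 1.60 Å for C4-N6 at the transition state came out 0.72 Å too short.

B: And the bond to O3?

A: The forecast of 1.95 Å for C4-O3 came out 0.21 Å too short.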